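`C=CC[N+:1](=[CH2:8])[O-:7].C1CC1[CH:3]=[CH2:9]>>C=CC[N:1]1[CH2:8][C@H:3](C2CC2)[CH2:9][O:7]1`

`C=CC[N+:1](=[CH2:8])[O-:7].FC(F)(F)C(F)(F)[CH:3]=[CH2:9]>>C=CC[N:1]1[CH2:8][C@@H:3](C(F)(F)C(F)(F)F)[CH2:9][O:7]1`

Each of the two reactions drawn here, read from left to right, is a 1,3-dipolar cycloaddition of a nitrone to an alkene.

Same in the cyclopropyl member and the pentafluoroethyl member: the nitrone. Its nitrogen N1 carries the formal plus charge, an allyl group, a double bond to the methylene carbon C8 and a single bond to O7, which carries the formal minus charge. The allyl group's own double bond stays untouched in both reactions. The partner each time is an alkene with one substituent: C3 is the substituted alkene carbon, with one hydrogen on it, and C9 is the bare methylene end.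

The bond changes are the same for both. Two new bonds form, C8-C3 and O7-C9: carbon to carbon on one side of the new ring, oxygen to carbon on the other. No bond breaks outright. C8-N1 drops to a single bond, and C3-C9 drops to a single bond, with each pair of atoms staying joined.

The one group that differs is the group on C3: a cyclopropyl ring in the cyclopropyl member, a pentafluoroethyl chain in the pentafluoroethyl member. It sits directly on an atom that gains a bond.

Each product is a neutral, saturated five-membered ring running N1, C8, C3, C9, O7 and back to N1. The allyl group remains on N1, and the group on C3 remains in place, with C3 now a stereocentre.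

Every barrier below is an electronic energy in the gas phase; the geometries come from B3LYP-D3(BJ)/def2-SVP for both levels; for either member a barrier is the height above the separated molecules; gaps of 1.0 kcal/mol or less are left uncalled.

The cyclopropyl member comes to a barrier of 15.1 kcal/mol at M06-2X/def2-TZVP, the pentafluoroethyl member to one of 8.7 kcal/mol: the two lie 6.4 kcal/mol apart, and the pentafluoroethyl member has the lower barrier.

At ωB97M-V/def2-TZVP the calculation gives 14.3 kcal/mol for the cyclopropyl member and 8.0 kcal/mol for the pentafluoroethyl member: the pentafluoroethyl member has the lower one, by 6.3 kcal/mol.

The change from M06-2X/def2-TZVP to ωB97M-V/def2-TZVP moves the cyclopropyl member's barrier by -0.8 kcal/mol and the pentafluoroethyl member's by -0.7 kcal/mol; with its sign, as the pentafluoroethyl member's barrier less the cyclopropyl member's, the gap reads -6.4 kcal/mol and then -6.3 kcal/mol: a move of 0.1 kcal/mol.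

Taking the counted pairs of the class together, 268 pairs of 330 reactions, a single barrier moves by a median of 0.7 kcal/mol, the gap of a pair by a median of 0.2 kcal/mol, signs left aside; eight of ten gaps keep within 0.5 kcal/mol; counted over the 170 pairs whose gap is called at M06-2X/def2-TZVP: the same order at ωB97M-V/def2-TZVP in 159, the other order in none, too close to call in 11; this pair is one of those counted.

Where a further pair of the class comes in, take the gap at M06-2X/def2-TZVP as the estimate of the gap at ωB97M-V/def2-TZVP, usually to within 0.5 kcal/mol; the barriers themselves move at least twice as far: 0.7 kcal/mol in the median against 0.2 kcal/mol; what is counted is how the change of level carries through a pair, not the error of either level.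

This pair's gap moves by 0.1 kcal/mol, within the 0.5 kcal/mol that eight of ten keep; the order of the two holds, with the pentafluoroethyl member the lower at M06-2X/def2-TZVP as at ωB97M-V/def2-TZVP.

How often such an estimate holds was counted on some computed cases of the class; for further cases it may hold less often.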